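The bonds to be made and broken stand in the reaction `CC[C:5]#[N+:1][N-:7]C.CO[C:6]#[CH:3]>>CC[c:5]1[n:1][n:7](C)[cH:3][c:6]1OC`. Two bonds form, C5-C6 and N7-C3, and no bond breaks outright. What changes besides is the order of two bonds that stay in place: C5-N1 and C6-C3, both drawn triple on the left, are ring bonds on the right.

What does each reactant bring to the step? In `CC[C:5]#[N+:1][N-:7]C` there is a chain of three atoms, C5, N1 and N7. C5 bears an ethyl group and is triply bonded to N1, which carries the formal positive charge. N7 bears a methyl group and the formal negative charge. So the two ends of this chain are C5 and N7, and N1 stands between them.

And the other reactant? In `CO[C:6]#[CH:3]` there is a carbon-carbon triple bond with two different ends: C6 carries the methoxy group through its oxygen, and C3 carries a hydrogen.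

Which end meets which? The product answers that as drawn. In `CC[c:5]1[n:1][n:7](C)[cH:3][c:6]1OC` the carbon with the ethyl group, C5, is bonded to C6, the carbon with the methoxy group, and the methylated nitrogen N7 is bonded to C3, the ring carbon with the hydrogen. The two ends of one reactant thus add across the two ends of the other.

What stands at the end of the step? The product `CCc1nn(C)cc1OC` holds a five-membered ring of three carbons and two nitrogens. The formal charges of the chain are gone. The ethyl, methyl and methoxy groups remain as substituents on the ring, and none of their bonds is among those that change.

How high is the barrier for this addition?

Energies are electronic, at B3LYP-D3(BJ)/def2-SVP; the barrier is counted from the complex of the two partners; each number in a solvent rests on single points at the gas-phase geometries and is set against the gas phase; 0.5 kcal/mol or less counts as about the same. The calculation finds a barrier of 10.0 kcal/mol in the gas phase for this addition. In the conductor-like model acetonitrile leaves the barrier unchanged to the tenth of a kcal/mol and toluene leaves it unchanged to the tenth of a kcal/mol: both count as about the same as in the gas phase. In SMD acetonitrile lowers the barrier by 0.2 kcal/mol and toluene raises it by 0.2 kcal/mol: both count as about the same as in the gas phase. Which of the two continuum models is used, the conductor-like one or SMD, moves the barrier by no more than 0.5 kcal/mol for either solvent.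

The charges are IAO charges. The labelled atoms are C5, N1 and N7, the ethyl-bearing carbon and the two nitrogens of `CC[C:5]#[N+:1][N-:7]C`, and C6 and C3, the two triply bonded carbons of `[CH:3]#[C:6]OC`: at them C5-C6 and N7-C3 form, while C5-N1 and C6-C3, triple as drawn in the reactants, become ring bonds. Signs aside, the labelled atoms bear 0.15 e less charge at the transition state than at the reactant end of the path. In every 100 steps computed alike whose labelled atoms bear over 0.10 e less charge, signs aside, at the transition state, acetonitrile in the conductor-like model lowers the barrier in 31, raises it in 32 and leaves it about the same in 37: this step belongs to the 37 with about the same barrier; in SMD acetonitrile leaves this step's barrier about the same.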